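`C/[N+:7]([CH2-:8])=[CH:4]/[C:6](C)=O.FC(F)(F)[CH:5]=[CH2:1]>>C[N:7]1[CH2:8][CH2:1][C@@H:5](C(F)(F)F)[C@H:4]1[C:6](C)=O`

`C/[N+:7]([CH2-:8])=[CH:4]/[C:6](C)=O.O=[N+]([O-])[CH:5]=[CH2:1]>>C[N:7]1[CH2:8][CH2:1][C@@H:5]([N+](=O)[O-])[C@H:4]1[C:6](C)=O`

The two reactions shown share their class: either one, taken from left to right as drawn, is a 1,3-dipolar cycloaddition of an azomethine ylide to an alkene.

One group separates the two reactions: the trifluoromethyl member has a trifluoromethyl group on C5, and the nitro member has a nitro group there, bound through its nitrogen. The left-hand side of each member holds two separate molecules. One is the ylide `[CH2-:8]/[N+:7](C)=[CH:4]\[C:6](C)=O`, common to both members, with N7 carrying a methyl group, the methylene end C8 and a double bond to C4, and with an acetyl group on C4. The other is the alkene, `[CH2:1]=[CH:5]C(F)(F)F` in the trifluoromethyl member and `[CH2:1]=[CH:5][N+](=O)[O-]` in the nitro member, with C5 double-bonded to C1. The right-hand side of each member holds one molecule, `C[C:6](=O)[C@@H:4]1[C@H:5](C(F)(F)F)[CH2:1][CH2:8][N:7]1C` and `C[C:6](=O)[C@@H:4]1[C@H:5]([N+](=O)[O-])[CH2:1][CH2:8][N:7]1C` respectively, with a five-membered ring of N7, C8, C1, C5 and C4. Two bonds form in both members: C4-C5 and C8-C1. C5-C1 drops to a single bond. The double bond between N7 and C4 is gone, a single bond joining those atoms on the right, and the formal charges on N7 and C8 are gone too. The changed group sits directly on C5, an atom whose bonds change, on both sides of each reaction. On the right-hand side, the acetyl group on C4 is its neighbour across the new C4-C5 bond.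

Either member's reaction energy is a difference between the separate, relaxed molecules of the two sides: right-hand side less left-hand side; what is compared throughout is the electronic reaction energy at B3LYP-D3(BJ)/def2-SVP; reaction energies are ranked with their signs, the more negative being the lower, and not ranked at 1.0 kcal/mol or less apart; the structures of reactants and products were optimised once, in the gas phase, and both media use them.

In the gas phase, -54.0 kcal/mol is computed as the reaction energy of the trifluoromethyl member, -53.0 kcal/mol as that of the nitro member: too close to call, the difference being 1.0 kcal/mol.

The trifluoromethyl member has a reaction energy of -48.7 kcal/mol in a conductor-like polarizable continuum model of acetonitrile, the nitro member one of -47.2 kcal/mol: the trifluoromethyl member is lower in reaction energy by 1.5 kcal/mol.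

The difference, the nitro member's reaction energy less the trifluoromethyl member's, is itself a reaction energy: that of a formal exchange, the nitro member's reaction run forwards and the trifluoromethyl member's run backwards.

The trifluoromethyl member's reaction energy shifts by +5.3 kcal/mol between the gas phase and the conductor-like model of acetonitrile; the nitro member's shifts by +5.8 kcal/mol; the difference was +1.0 kcal/mol and becomes +1.5 kcal/mol: a change of 0.5 kcal/mol.

The count for this class covers 381 pairs built from 354 reactions: 0.5 kcal/mol is the median size of a difference's change, 4.3 kcal/mol that of a reaction energy's shift; in eight pairs out of ten the change is 1.0 kcal/mol or less; of 298 pairs with a lower member in the gas phase, that member is still the lower in the conductor-like model of acetonitrile in 280, the other one in none, and the call is too close in 18; this pair was itself counted.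

For one more pair from the class, take the difference in the conductor-like model of acetonitrile to be its value in the gas phase: within 1.0 kcal/mol of that value eight times out of ten; in 280 of the 298 ranked pairs the lower member stays the same; the 0.5 kcal/mol of a difference compares with 4.3 kcal/mol for a reaction energy on its own: at least double; the 1.0 kcal/mol reflects how the differences scatter, not how accurate the continuum model is.

This pair: a change of 0.5 kcal/mol in the difference, within the 1.0 kcal/mol that covers eight pairs in ten; the call is too close in the gas phase; in the conductor-like model of acetonitrile the lower reaction energy belongs to the trifluoromethyl member.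

How often such an estimate holds was counted on some computed cases of the class; for further cases it may hold less often.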